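I start with what both paths share. Two molecules are on the table. `COc1cccc([C:8]#[N+:3][O-:1])c1` has a benzene ring with a methoxy group, and that ring carries C8. C8 is triple-bonded to N3, and N3 carries O1. N3 has a formal plus charge and O1 a formal minus charge. So the chain C8, N3, O1 has two ends, a carbon and an oxygen. The other molecule is `CO[C:6]#[CH:4]`. Here C6 carries a methoxy group, C4 carries a hydrogen, and a triple bond joins the two carbons. That chain has two ends as well. Join end to end and a ring of five atoms closes, built from C8, N3, O1, C4 and C6. The triple bonds C8-N3 and C4-C6 both end up inside that ring. Each path is drawn as one step that makes two new bonds.

Now the fork. On both paths C8 and O1 take the new bonds. The partner at each of them is what changes.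

On the substituted carbon at oxygen path, `COc1cccc([C:8]#[N+:3][O-:1])c1.CO[C:6]#[CH:4]>>COc1cccc(-[c:8]2[n:3][o:1][c:6](OC)[cH:4]2)c1`, C8-C4 forms and O1-C6 forms. The methoxy group then stands on the ring carbon next to O1.

On the substituted carbon at carbon path, `COc1cccc([C:8]#[N+:3][O-:1])c1.CO[C:6]#[CH:4]>>COc1cccc(-[c:8]2[n:3][o:1][cH:4][c:6]2OC)c1`, C8-C6 forms and O1-C4 forms. The methoxy group then stands on the ring carbon next to C8, and the hydrogen stands on the ring carbon next to O1.

So I have three things open. How far have the new bonds come at each saddle point? How high is each barrier? What sets the two saddle points apart?

I take the substituted carbon at oxygen path. For the saddle points, the charges are IAO charges and the bond orders are of Wiberg's kind, in the IAO basis, at B3LYP-D3(BJ)/def2-SVP. On average the two forming bonds stand at 17% of their change in bond order at the transition state of the substituted carbon at oxygen path. Next I read the carbons that take the new bonds: the saddle point shows C8 with a charge of 0.05 e, C4 with a charge of -0.33 e and C6 with a charge of 0.19 e.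

Now the substituted carbon at carbon path, with the same questions. On average the two forming bonds stand at 20% of their change in bond order at the transition state of the substituted carbon at carbon path. Its saddle point shows C8 with a charge of 0.03 e, C6 with a charge of 0.11 e and C4 with a charge of -0.28 e. Where do the saddle points stand on their paths? The transition state is early in both paths.

I need the heights now. For the energies, unless the sentence names something else, read every energy as electronic energy at ωB97M-V/def2-TZVP on geometries from B3LYP-D3(BJ)/def2-SVP in the gas phase and every barrier as measured from the separated molecules. Which barrier does each path have? From the substituted carbon at oxygen path to the substituted carbon at carbon path the barrier in electronic energy above the separated molecules at ωB97M-V/def2-TZVP//B3LYP-D3(BJ)/def2-SVP in the gas phase goes up by 2.7 kcal/mol, from 13.5 kcal/mol to 16.2 kcal/mol. Now the verdict on the fork: the substituted carbon at oxygen path is favoured over the substituted carbon at carbon path, of the paths computed.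

A second pair of numbers comes next. The barrier in electronic energy above the separated molecules at B3LYP-D3(BJ)/def2-SVP in the gas phase on the substituted carbon at carbon path, 11.4 kcal/mol, is higher than that on the substituted carbon at oxygen path, 8.2 kcal/mol.

Then the two products. The reaction energy in electronic energy between the separate, relaxed molecules of the two sides at ωB97M-V/def2-TZVP//B3LYP-D3(BJ)/def2-SVP in the gas phase on the substituted carbon at carbon path, -87.2 kcal/mol, is higher than that on the substituted carbon at oxygen path, -94.9 kcal/mol.

Back to the saddle points, one question at a time. How even are the two new bonds at each of them? The synchronicity at the transition state of the substituted carbon at oxygen path, 0.67, is smaller than that at the transition state of the substituted carbon at carbon path, 0.92.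

One atom is still unread. O1 takes a new bond on both paths, and it carried the formal minus charge at the start. The charge on O1 at the transition state of the substituted carbon at carbon path, -0.29 e, is more positive than that at the transition state of the substituted carbon at oxygen path, -0.37 e. Does the charge on O1 go along with the barrier here? In this pair the lower barrier in electronic energy above the separated molecules at ωB97M-V/def2-TZVP//B3LYP-D3(BJ)/def2-SVP in the gas phase goes with the more negative charge on O1 at the transition state.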